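Notes to self on this ring contraction, starting from what the drawing shows. The reactant `C[c:2]1[nH][c:4](N)[n:9][cH:6]1` is a five-membered ring. C2 carries a methyl group and is bonded to the ring nitrogen that bears a hydrogen, and to C6. C4 carries the amino group and sits between that same nitrogen and N9. C6 has only a hydrogen and is the neighbour of N9. So both carbons that will meet, C2 and C4, are fully substituted, and they share one neighbour, the ring nitrogen with its hydrogen.

The product is `C[C:2]12N[C:4]1(N)[N:9]=[CH:6]2`. Across the ring, C4-C2 forms. That new bond divides the old ring into two fused rings: a three-membered one made of C2, C4 and the bridging nitrogen, and a four-membered one made of C2, C4, N9 and C6. The methyl and amino groups stay where they were, now on the two bridgehead carbons. In the four-membered part, C6-N9 rises to a double bond. At the saddle point the reacting atoms C2 and C4 form a ring of three atoms with the bridging nitrogen.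

The geometries come from one optimisation: the saddle point and the minima on both sides were all located at B3LYP-D3(BJ)/def2-SVP, and every other level is a single point on those structures.

Questions to keep open while reading on. How high is the climb to the saddle point at the geometry's own level? How much of that energy stays stored in the product? How does the barrier move when the level is changed?

Convention for everything below: the level is B3LYP-D3(BJ)/def2-SVP in the gas phase and the energies are given in electronic energy, unless something else is named; a barrier is counted from the minimum at the reactant end of the path.

For the climb at the geometry's own level, the calculation gives a barrier in electronic energy above the minimum at the reactant end of the path at B3LYP-D3(BJ)/def2-SVP in the gas phase that comes to 97.3 kcal/mol. The product end of the path comes with an 87.5 kcal/mol reaction energy in electronic energy between the minima at the two ends of the path at B3LYP-D3(BJ)/def2-SVP in the gas phase.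

Now the other levels, one name at a time. Leaving the name otherwise unchanged, I get a barrier in electronic energy above the minimum at the reactant end of the path at B3LYP/def2-SVP//B3LYP-D3(BJ)/def2-SVP in the gas phase that comes to 97.3 kcal/mol. In shift terms, set against B3LYP-D3(BJ)/def2-SVP, B3LYP/def2-SVP//B3LYP-D3(BJ)/def2-SVP moves the barrier, counted from the minimum at the reactant end of the path, by 0.0 kcal/mol, which counts as about the same, both in electronic energy in the gas phase. The matching single points for the two minima yield an 87.5 kcal/mol reaction energy in electronic energy between the minima at the two ends of the path at B3LYP/def2-SVP//B3LYP-D3(BJ)/def2-SVP in the gas phase.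

Next level in the list. Here the single points return a barrier in electronic energy above the minimum at the reactant end of the path at M06-2X/def2-TZVP//B3LYP-D3(BJ)/def2-SVP in the gas phase that comes to 93.8 kcal/mol. Set against B3LYP-D3(BJ)/def2-SVP, M06-2X/def2-TZVP//B3LYP-D3(BJ)/def2-SVP lowers the barrier, counted from the minimum at the reactant end of the path, by 3.6 kcal/mol, both in electronic energy in the gas phase. The two ends of the path are separated by an 82.1 kcal/mol reaction energy in electronic energy between the minima at the two ends of the path at M06-2X/def2-TZVP//B3LYP-D3(BJ)/def2-SVP in the gas phase.

Final level. For the two minima the computed value is an 80.6 kcal/mol reaction energy in electronic energy between the minima at the two ends of the path at ωB97M-V/def2-TZVP//B3LYP-D3(BJ)/def2-SVP in the gas phase. The saddle point stands at a barrier in electronic energy above the minimum at the reactant end of the path at ωB97M-V/def2-TZVP//B3LYP-D3(BJ)/def2-SVP in the gas phase that comes to 92.8 kcal/mol. Set against B3LYP-D3(BJ)/def2-SVP, ωB97M-V/def2-TZVP//B3LYP-D3(BJ)/def2-SVP lowers the barrier, counted from the minimum at the reactant end of the path, by 4.5 kcal/mol, both in electronic energy in the gas phase.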